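`CC(C)C[C@@:1]1([N:8](C)C)[N:3]=[N:2]1`

The reactant is built on a three-membered ring of one carbon and two nitrogens, and the two nitrogens of that ring are joined to each other by a double bond. The ring carbon is C1, and the ring nitrogens are N2 and N3. Outside the ring, C1 carries two groups: an isobutyl group, attached through its methylene carbon, and a dimethylamino group, attached through its nitrogen N8. N8 bears two methyl groups. The branch point of the isobutyl group stands one carbon away from C1, and neither ring nitrogen carries a substituent. So C1 has four neighbours as drawn: N2, N3, N8 and the methylene carbon.

The step as drawn is `CC(C)C[C@@:1]1([N:8](C)C)[N:3]=[N:2]1>>CC(C)C[C:1][N:8](C)C.[N:3]#[N:2]`.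

As drawn, from left to right, this step is a loss of dinitrogen from a diazirine to a carbene.

Two bonds break, C1-N3 and C1-N2, and both belong to the ring. N3 and N2 stay bonded to each other: N3-N2 is drawn double in the ring and triple in the free dinitrogen. C1 keeps N8 and the methylene carbon, so it stands with two neighbours in the carbene as drawn.

Two conventions run through all that comes next. Unless something else is named, an energy here is an electronic energy at B3LYP-D3(BJ)/def2-SVP in the gas phase, and a barrier is counted from the minimum at the reactant end of the path. By bond order is meant the Wiberg bond order in the IAO basis, by charge the IAO charge. The path runs in one stage.

Where along the path does the transition state lie? The transition state lies at 22% of the stretch of the path in which the bonds change. The bonds to look at there are the ring bonds C1-N3 and C1-N2. At 22% of the stretch of the path in which the bonds change the electronic energy at B3LYP-D3(BJ)/def2-SVP in the gas phase is 17.0 kcal/mol above the minimum at the reactant end of the path, with C1-N3 at 1.97 Å (bond order 0.53), C1-N2 at 1.67 Å (0.74).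

How high is the barrier to this transition state? The climb comes out as a 17.0 kcal/mol barrier in electronic energy above the minimum at the reactant end of the path at B3LYP-D3(BJ)/def2-SVP in the gas phase. A second set of energies puts it at a 19.6 kcal/mol barrier in electronic energy above the minimum at the reactant end of the path at ωB97M-V/def2-TZVP//B3LYP-D3(BJ)/def2-SVP in the gas phase.

How far have the two breaking bonds come at the transition state? The two breaking bonds have made 32% of their change in bond order at the transition state, on average: by that measure (under 40% early, over 60% late) it is early; where it lies on the way, in per cent of the stretch, is another measure.

What bond orders remain in C1-N3 and C1-N2 at the close of the stretch in which the bonds change? At 100% of the stretch of the path in which the bonds change the electronic energy at B3LYP-D3(BJ)/def2-SVP in the gas phase is 11.1 kcal/mol below the minimum at the reactant end of the path, with C1-N3 at 2.85 Å (bond order 0.04), C1-N2 at 2.61 Å (0.05).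

The point at 100% of that stretch is not the path's end: its energy stands 6.2 kcal/mol above the minimum at the product end of the path. The step comes with a reaction energy of -17.3 kcal/mol in electronic energy between the minima at the two ends of the path at B3LYP-D3(BJ)/def2-SVP in the gas phase.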